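`CC(=O)O/[C:4](=[CH:1]\COC[CH:9]=[CH2:6])[CH:8]=[CH2:3]`

Two bonds have to be made here, C1-C9 and C3-C6, and you can find both in the reaction as drawn: `CC(=O)O/[C:4](=[CH:1]\COC[CH:9]=[CH2:6])[CH:8]=[CH2:3]>>CC(=O)O[C:4]1=[CH:8][CH2:3][CH2:6][C@@H:9]2COC[C@H:1]21`. What about bonds that break? None comes apart in the drawing. C1-C4, C8-C3 and C9-C6 each drop to a single bond, while C4-C8 rises to a double bond. The step drawn here, read from left to right, is an intramolecular Diels-Alder reaction.

Now look at what links the reacting carbons. C1 and C9 each stand one methylene group away from the ether oxygen, so closing C1-C9 makes a five-membered ring with that oxygen in it. Closing C3-C6 as well makes a six-membered carbon ring, and the two rings of the product share C1 and C9. The ester group stays on C4, which keeps its double bond in the product, now to C8.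

The saddle point and the minima on both sides were optimised at B3LYP-D3(BJ)/def2-SVP, and at the saddle point the ring fusion is trans. So you have one set of structures and three open questions. How high is the barrier at that level? What do the other levels give on the very same structures? And by how much does each differ from the geometry's own level?

One convention before any energy: the setting, unless another is named: electronic energy, B3LYP-D3(BJ)/def2-SVP, the gas phase, with a barrier measured from the reactant at its lowest located minimum. What must the reactant climb to reach the saddle point? It faces a 22.3 kcal/mol barrier in electronic energy above the reactant at its lowest located minimum at B3LYP-D3(BJ)/def2-SVP in the gas phase. Now take the single points, one by one. The first gives a 24.8 kcal/mol barrier in electronic energy above the reactant at its lowest located minimum at B3LYP-D3(BJ)/def2-TZVP//B3LYP-D3(BJ)/def2-SVP in the gas phase. The second gives a 26.9 kcal/mol barrier in electronic energy above the reactant at its lowest located minimum at M06-2X/def2-TZVP//B3LYP-D3(BJ)/def2-SVP in the gas phase. Next in your list comes a 19.8 kcal/mol barrier in electronic energy above the reactant at its lowest located minimum at PBE0-D3(BJ)/def2-SVP//B3LYP-D3(BJ)/def2-SVP in the gas phase. The final one comes to a 27.3 kcal/mol barrier in electronic energy above the reactant at its lowest located minimum at ωB97M-V/def2-TZVP//B3LYP-D3(BJ)/def2-SVP in the gas phase.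

What about the two ends of the path? Here you start again from the geometry's own level, with a -34.0 kcal/mol reaction energy in electronic energy between the reactant and the product, each at its lowest located minimum at B3LYP-D3(BJ)/def2-SVP in the gas phase. The single points in the same order give a -28.1 kcal/mol reaction energy in electronic energy between the reactant and the product, each at its lowest located minimum at B3LYP-D3(BJ)/def2-TZVP//B3LYP-D3(BJ)/def2-SVP in the gas phase. After that you have a -34.4 kcal/mol reaction energy in electronic energy between the reactant and the product, each at its lowest located minimum at M06-2X/def2-TZVP//B3LYP-D3(BJ)/def2-SVP in the gas phase. Then comes a -45.2 kcal/mol reaction energy in electronic energy between the reactant and the product, each at its lowest located minimum at PBE0-D3(BJ)/def2-SVP//B3LYP-D3(BJ)/def2-SVP in the gas phase. The list closes with a -37.0 kcal/mol reaction energy in electronic energy between the reactant and the product, each at its lowest located minimum at ωB97M-V/def2-TZVP//B3LYP-D3(BJ)/def2-SVP in the gas phase.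

Back to the barrier, then, and to the size of each shift. Keep the same order of levels as you go through them. With B3LYP-D3(BJ)/def2-SVP as the reference, B3LYP-D3(BJ)/def2-TZVP//B3LYP-D3(BJ)/def2-SVP gives a barrier, counted from the reactant at its lowest located minimum, that is 2.5 kcal/mol higher, in electronic energy in the gas phase. For the second level, with B3LYP-D3(BJ)/def2-SVP as the reference, M06-2X/def2-TZVP//B3LYP-D3(BJ)/def2-SVP gives a barrier, counted from the reactant at its lowest located minimum, that is 4.6 kcal/mol higher, in electronic energy in the gas phase. For the third, with B3LYP-D3(BJ)/def2-SVP as the reference, PBE0-D3(BJ)/def2-SVP//B3LYP-D3(BJ)/def2-SVP gives a barrier, counted from the reactant at its lowest located minimum, that is 2.5 kcal/mol lower, in electronic energy in the gas phase. For the fourth, with B3LYP-D3(BJ)/def2-SVP as the reference, ωB97M-V/def2-TZVP//B3LYP-D3(BJ)/def2-SVP gives a barrier, counted from the reactant at its lowest located minimum, that is 5.0 kcal/mol higher, in electronic energy in the gas phase.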